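What can be read off the drawing before anything is computed? The endo reactant is `COc1ccc([C:5]2=[CH:3][CH2:1][O:9][S@:4](=O)[CH2:2]2)cc1`, and the exo reactant is `COc1ccc([C:5]2=[CH:3][CH2:1][O:9][S@@:4](=O)[CH2:2]2)cc1`. Each is a six-membered ring of C5, C3, C1, O9, S4 and C2. C5 carries an aryl ring with a para methoxy group, and a double bond joins C5 to C3. C1 is a methylene carbon bonded to O9, and C2 is a methylene carbon bonded to S4. S4 bears one further oxygen outside the ring. The two drawings differ only in the configuration at S4: they are mirror images, and either enantiomer can take either path, endo or exo.

Which bonds have to change? Both paths end in the same two products, the diene `[CH2:1]=[CH:3][C:5](=[CH2:2])c1ccc(OC)cc1` and sulfur dioxide `O=[S:4]=[O:9]`. C2-S4 breaks and C1-O9 breaks. C2-C5 rises to a double bond, C3-C1 rises to a double bond and O9-S4 rises to a double bond, while C5-C3 drops to a single bond. The bond list is the same on both paths. They go by two names, endo and exo, and on each the reacting atoms form a ring of six atoms at the transition state.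

What could separate two paths that change the same bonds? The forecaster reasoned that the aryl group on C5 would act alike on both paths. The forecaster argued that the outer oxygen on S4 would make the difference through a contact with the diene carbons. The forecaster pictured that the endo shape would give a weak stabilising contact and that the exo shape would lose it. The forecaster expected that the endo path would have the lower barrier, and it thought that the weakness of the contact would set the size of the gap.

Unless something else is named, an energy here is an electronic energy at ωB97M-V/def2-TZVP on geometries from B3LYP-D3(BJ)/def2-SVP in the gas phase, and a barrier is counted from the reactant at its lowest located minimum. The blind forecast that the endo path would have the lower barrier holds: the barrier in electronic energy above the reactant at its lowest located minimum at ωB97M-V/def2-TZVP//B3LYP-D3(BJ)/def2-SVP in the gas phase on the endo path, 22.5 kcal/mol, is lower than that on the exo path, 24.5 kcal/mol. On the size of the gap, the blind forecast of 1.5 kcal/mol for the gap by which the endo path would lie below the other, both barriers taken in electronic energy above the reactant at its lowest located minimum at ωB97M-V/def2-TZVP//B3LYP-D3(BJ)/def2-SVP in the gas phase, came out 0.5 kcal/mol too small, which counts as a hit.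

What stands, then, between the two paths? In the calculation, the endo path is favoured over the exo path, of the paths computed, and the barrier in electronic energy above the reactant at its lowest located minimum at ωB97M-V/def2-TZVP//B3LYP-D3(BJ)/def2-SVP in the gas phase of the endo path lies 2.0 kcal/mol below that of the exo path. How much hangs on the method? The calculation also has a second set of barriers: the barrier in electronic energy above the reactant at its lowest located minimum at B3LYP-D3(BJ)/def2-SVP in the gas phase on the endo path, 18.4 kcal/mol, is lower than that on the exo path, 20.0 kcal/mol. Could the energy of the overall change tell the paths apart? The reaction energy in electronic energy between the separate, relaxed molecules of the two sides at ωB97M-V/def2-TZVP//B3LYP-D3(BJ)/def2-SVP in the gas phase on the exo path, 10.1 kcal/mol, and that on the endo path, 10.1 kcal/mol, are about the same.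

What remains to be examined is the saddle points themselves, their bond lengths and their charges. Bond orders are Wiberg bond orders in the IAO basis and charges are IAO charges, at B3LYP-D3(BJ)/def2-SVP. The transition state is central in both paths. For the two breaking bonds, the endo path shows 2.18 Å for C2-S4 and 2.02 Å for C1-O9 at the endo transition state, and the exo path shows 2.26 Å for C2-S4 and 2.00 Å for C1-O9 at the exo transition state. Which quantities do the paths share? The two paths are about the same in the C1-O9 distance, the charge on C2, the charge on C1 and the charge on S4, all at the transition state. Two quantities remain to check. On the ring oxygen, the charge on O9 at the endo transition state, -0.71 e, is more negative than that at the exo transition state, -0.68 e. On the breaking carbon-sulfur bond, C2-S4 at the exo transition state, 2.26 Å, is longer than that bond at the endo transition state, 2.18 Å.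

Does the C2-S4 distance at the transition state go along with the barrier in this pair? In this pair the lower barrier in electronic energy above the reactant at its lowest located minimum at ωB97M-V/def2-TZVP//B3LYP-D3(BJ)/def2-SVP in the gas phase goes with the shorter C2-S4 distance at the transition state.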